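Notes to self on this step. The forecaster could see the two structures, the bonds that change, the level, the medium and what was being asked; it could see no number from the calculation. The drawing is this: `CC(C)Cc1cn[c:8]([O:6]/[CH:3]=[N:5]/C)nc1>>CC(C)Cc1cn[c:8]([N:5](C)[CH:3]=[O:6])nc1`. As drawn, from left to right, this step is a Chapman rearrangement.

Reading the left side: O6 is bonded to ring carbon C8 of the pyrimidine and to C3, and C3 carries a hydrogen and a double bond to N5, which bears the methyl group. C8 sits between the two ring nitrogens. The branched alkyl chain stands on the ring carbon opposite C8. On the right side, N5 holds C8, C3 and the methyl group, and O6 is bonded to C3 alone. C8-N5 forms and C8-O6 breaks. As drawn, O6-C3 rises to a double bond and C3-N5 drops to a single bond.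

From these structures the forecaster reasoned that N5 would attack C8 as O6 left the same carbon. It pictured a tight ring through C8, O6, C3 and N5 at the transition state. The forecaster argued that two ring nitrogens around C8 would make it a good acceptor for a nucleophile. It expected poor orbital overlap between the nitrogen lone pair and C8 in that ring. It also thought the entering and leaving groups would be pinned away from a collinear arrangement, and it judged this to be the main cost of the barrier. The forecaster inferred a barrier figure by setting that cost against the activated ring carbon. It expected C8-N5 and C8-O6 both to be long and roughly balanced at the transition state, with C8-N5 slightly the longer of the two. The forecaster concluded that bond making and bond breaking would be about equally advanced and that the transition state would be central.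

Now the computed saddle point. It has a single imaginary frequency of 524i cm-1. Within that motion, C8-N5 makes up 47% of the stretching of the two forming and breaking bonds in the imaginary mode, and C8-O6 makes up 53% of the stretching of the two forming and breaking bonds in the imaginary mode.

Start with the bond that goes. The calculation has C8-O6 measuring 1.38 Å at the reactant end of the path. The transition state brings C8-O6 measuring 1.67 Å at the transition state, and the forecast of 1.90 Å for C8-O6 proved 0.23 Å too long.

The incoming bond is next, and it ends as C8-N5 measuring 1.40 Å at the product end of the path. The optimised saddle point has C8-N5 measuring 1.79 Å at the transition state. The forecast of 1.95 Å for C8-N5 proved 0.16 Å too long.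

By bond order is meant the Wiberg bond order in the IAO basis, by charge the IAO charge, at B3LYP-D3(BJ)/def2-SVP. With that settled, how far have the bonds come? The transition state holds C8-N5 with a bond order of 0.51 at the transition state and C8-O6 with a bond order of 0.57. Around C3 the same structure has O6-C3 with a bond order of 1.29 and C3-N5 with a bond order of 1.60. Counted against the two ends of the path, C8-N5 has made 47% of its change in bond order, and C8-O6 has made 40% of its change in bond order. On average the two forming and breaking bonds stand at 43% of their change in bond order. The blind forecast that the transition state would be central holds: the transition state is central.

The two heteroatoms of the shift deserve a look as well. The reactant carries N5 with a charge of -0.32 e at the reactant end of the path and O6 with a charge of -0.31 e. The transition state carries N5 with a charge of -0.21 e at the transition state and O6 with a charge of -0.37 e.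

For the energies, unless something else is named, an energy here is an electronic energy at ωB97M-V/def2-TZVP on geometries from B3LYP-D3(BJ)/def2-SVP in the gas phase and a barrier is counted from the reactant at its lowest located minimum. The step as a whole has a reaction energy that comes to -23.6 kcal/mol in electronic energy between the reactant and the product, each at its lowest located minimum at ωB97M-V/def2-TZVP//B3LYP-D3(BJ)/def2-SVP in the gas phase.

How much does a surrounding medium move the climb? At B3LYP-D3(BJ)/def2-SVP, in electronic energy, a conductor-like polarizable continuum model of acetonitrile in place of the gas phase lowers the barrier, counted from the reactant at its lowest located minimum, by 1.3 kcal/mol. Swapping the model, at B3LYP-D3(BJ)/def2-SVP, in electronic energy, the SMD (solvation model based on density) continuum model of acetonitrile in place of the gas phase lowers the barrier, counted from the reactant at its lowest located minimum, by 1.7 kcal/mol. A different medium then: at B3LYP-D3(BJ)/def2-SVP, in electronic energy, a conductor-like polarizable continuum model of toluene in place of the gas phase moves the barrier, counted from the reactant at its lowest located minimum, by 0.7 kcal/mol: the two values count as about the same. And with its other model, at B3LYP-D3(BJ)/def2-SVP, in electronic energy, the SMD (solvation model based on density) continuum model of toluene in place of the gas phase lowers the barrier, counted from the reactant at its lowest located minimum, by 1.3 kcal/mol.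

Last question: how high is the barrier across the functionals? The barrier in electronic energy above the reactant at its lowest located minimum in the gas phase, always with the saddle point and the minima on both sides as optimised at B3LYP-D3(BJ)/def2-SVP, comes to 35.3 kcal/mol at B3LYP-D3(BJ)/def2-SVP, 39.2 kcal/mol at M06-2X/6-31G(d), 39.3 kcal/mol at M06-2X/def2-TZVP, 33.3 kcal/mol at PBE0-D3(BJ)/def2-SVP and 36.8 kcal/mol at ωB97M-V/def2-TZVP. The blind forecast of 33.0 kcal/mol for the barrier in electronic energy above the reactant at its lowest located minimum at ωB97M-V/def2-TZVP//B3LYP-D3(BJ)/def2-SVP in the gas phase proved 3.8 kcal/mol too low.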